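The bonds to make and break stand in the drawing `COc1ccc([C:9]#[N+:2][O-:5])cc1.C1[CH:8]=[CH:3]1>>COc1ccc([C:9]2=[N:2][O:5][C@H:3]3C[C@@H:8]23)cc1`: C9-C8 forms, O5-C3 forms, and no bond breaks outright. On the left are two small molecules. One is an aryl nitrile oxide, `COc1ccc([C:9]#[N+:2][O-:5])cc1`, a benzene ring with a methoxy group at one end and a short carbon-nitrogen-oxygen chain at the opposite end. In that chain, C9 is attached to the benzene ring and joined to N2 by a triple bond. N2 carries a positive formal charge, and O5 carries a negative one. The other partner is cyclopropene, `[CH:3]1=[CH:8]C1`, a ring of three carbons holding the double bond C8-C3 and one methylene group.

Read as a synthetic chemist reads a ring closure, the job is to join the two ends of the chain to the two alkene carbons: C9 goes to C8, and O5 goes to C3. C8-C3 drops to a single bond. C9-N2 ends up drawn as a double bond. N2-O5 is drawn single on both sides. The formal charges are gone from the drawing of the product, `COc1ccc([C:9]2=[N:2][O:5][C@H:3]3C[C@@H:8]23)cc1`. That product has a new five-membered ring made of C9, N2, O5, C3 and C8, and it shares the C8-C3 edge with the three-membered ring that was already there. The methoxy group, the benzene ring and the methylene group come through untouched. How high is the barrier to this one step?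

No structure was relaxed in a solvent: each number there rests on single points at the gas-phase geometries and is set against the gas phase; energies are electronic, at B3LYP-D3(BJ)/def2-SVP, the barrier counted from the complex of the two partners; 0.5 kcal/mol or less counts as about the same. For the step as drawn, the calculation gives a barrier of 10.6 kcal/mol in the gas phase. The conductor-like model raises the barrier by 0.5 kcal/mol in acetonitrile and raises it by 0.2 kcal/mol in toluene: both count as about the same as in the gas phase. At the saddle point, the reacting atoms C9, N2, O5, C3 and C8 form a ring of five atoms. SMD raises the barrier by 0.6 kcal/mol in acetonitrile and raises it by 0.7 kcal/mol in toluene. Which of the two continuum models is used, the conductor-like one or SMD, moves the barrier by no more than 0.5 kcal/mol for either solvent. The methoxy group stands outside that ring, on the benzene carbon opposite the one bearing C9. Charges are IAO charges. The labelled atoms are C9, N2 and O5 of the chain on the aryl partner and C8 and C3 of the three-membered ring; at them C9-C8 and O5-C3 form, C8-C3 drops to a single bond, and C9-N2 ends up as the double bond of the product. At the transition state the labelled atoms bear about as much charge, signs aside, as at the reactant end of the path. Take 100 steps computed alike whose labelled atoms bear about as much charge, signs aside, at the transition state: acetonitrile in the conductor-like model lowers the barrier in 51 of them, leaves it about the same in 33 and raises it in 16; this step is among the 33 with about the same barrier; in SMD acetonitrile raises this step's barrier.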